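As drawn, `C/[N:2]=[CH:3]/[N-:8][N+:1]#[C:5]c1ccncc1>>C[n:2]1[cH:3][n:8][n:1][c:5]1-c1ccncc1` carries a methyl group on N2 and a pyridyl group on C5, and C3, the atom between N2 and N8, bears a single hydrogen. As drawn, from left to right, this step is a ring closure of an N-imidoyl nitrile imine to a 4H-1,2,4-triazole. The pyridine nitrogen lies opposite the ring carbon attached to C5. The reactant is an open chain of five atoms, with N2 and C5 at its two ends. N2 is joined to C3 by a double bond and C3 to N8 by a single bond. N8 carries a formal negative charge and is bonded to N1, which carries a formal positive charge and is joined to C5 by a triple bond. The new bond is C5-N2, which links the two ends of the chain. In the same step, C3-N2 drops to a single bond and N8-C3 rises to a double bond, while C5-N1, triple in the reactant, is double in the product. The product is a neutral molecule with a new five-membered ring, in which N2 bears the methyl group and two ring carbons. Electronic energies in the gas phase, barriers from the reactant at its lowest located minimum; both levels on geometries from B3LYP-D3(BJ)/def2-SVP. From B3LYP-D3(BJ)/def2-SVP to ωB97M-V/def2-TZVP this step's barrier goes from 5.8 kcal/mol to 4.6 kcal/mol: by -1.2 kcal/mol. For that change the class's median is -1.1 kcal/mol over 65 steps computed alike; eight of ten lie between -1.8 kcal/mol and -0.8 kcal/mol; this step lies inside that span. The ωB97M-V/def2-TZVP barrier of a next step computed alike is estimated from its B3LYP-D3(BJ)/def2-SVP barrier by adding the class's median, and 0.7 kcal/mol is the allowance: it held in eight of ten or more of these steps. With no median added, this step's two barriers, 5.8 kcal/mol and 4.6 kcal/mol, are 1.2 kcal/mol apart; after the median is added the sum, 4.7 kcal/mol, stands 0.1 kcal/mol away, within the allowance. None of the 65 steps counted is this step.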